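Start with the drawn structures. In `Fc1c(F)c(F)c([C:5]([CH:9]=[C:4]=[O:10])=[O:3])c(F)c1F.CO[C:6]#[CH:7]>>CO[c:6]1[o:3][c:5](-c2c(F)c(F)c(F)c(F)c2F)[cH:9][c:4](=[O:10])[cH:7]1` the carbonyl carbon C5 carries the pentafluorophenyl ring, holds O3, and is joined through C9 to the ketene carbon C4, which bears O10. The other reactant, `[CH:7]#[C:6]OC`, has its methoxy group on C6 and a hydrogen on C7. The second member starts from `[O:10]=[C:4]=[CH:9][C:5](=[O:3])c1cccnc1`: same chain, same partner, with a 3-pyridyl ring on C5. That group is the one change.

O3-C6 and C4-C7 form. C5 is an end of neither new bond, but it stands next to O3 and is one atom away from the chain's other end through C9.

The forecaster reasoned that the chain from O3 to C4 would be the electron-poor partner and the methoxy alkyne the electron-rich one. Anything that drained density from that chain should lower the barrier. The forecaster expected the 3-pyridyl ring to withdraw mildly and to stay flat with the carbonyl, giving some pi density back. The five fluorines should withdraw strongly, and the two ortho fluorines should twist the ring away from conjugation. The forecaster concluded that the pentafluorophenyl member should have the lower barrier, and it guessed a size for the gap.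

Energies are given in electronic energy at ωB97M-V/def2-TZVP//B3LYP-D3(BJ)/def2-SVP in the gas phase, unless something else is named, and a barrier is counted from the separated molecules. On the order of the two barriers, the blind forecast that the pentafluorophenyl member would have the lower barrier holds: the barrier in electronic energy above the separated molecules at ωB97M-V/def2-TZVP//B3LYP-D3(BJ)/def2-SVP in the gas phase for the 3-pyridyl member, 9.8 kcal/mol, is higher than that for the pentafluorophenyl member, 7.7 kcal/mol. Now the size of the gap. The blind forecast of 2.0 kcal/mol for the gap by which the pentafluorophenyl member would lie below the other, both barriers taken in electronic energy above the separated molecules at ωB97M-V/def2-TZVP//B3LYP-D3(BJ)/def2-SVP in the gas phase, came out 0.1 kcal/mol too small, which counts as a hit. Side by side in the calculation, the barrier in electronic energy above the separated molecules at ωB97M-V/def2-TZVP//B3LYP-D3(BJ)/def2-SVP in the gas phase of the 3-pyridyl member lies 2.1 kcal/mol above that of the pentafluorophenyl member.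

On to the transition states. The bond orders are of Wiberg's kind, in the IAO basis and the charges are IAO charges, at B3LYP-D3(BJ)/def2-SVP. The aryl ring sits on C5, beside O3. The bond to ask about now is O3-C6. At the transition state of the pentafluorophenyl member, O3-C6 is less advanced than C4-C7, and at the transition state of the 3-pyridyl member, O3-C6 is less advanced than C4-C7. For the position along the path, the transition state is early in both members. Then the atom beside the ring: the charge on O3 at the transition state of the 3-pyridyl member, -0.50 e, is more negative than that at the transition state of the pentafluorophenyl member, -0.47 e. The two members are about the same in the mean share of their change in bond order that the two forming bonds have made, the charge on C4, the charge on C6, the charge on C7 and the synchronicity, all at the transition state.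

Where the step ends: the reaction energy in electronic energy between the separate, relaxed molecules of the two sides at ωB97M-V/def2-TZVP//B3LYP-D3(BJ)/def2-SVP in the gas phase for the pentafluorophenyl member, -71.3 kcal/mol, is lower than that for the 3-pyridyl member, -70.1 kcal/mol. A last pair of barriers: the barrier in electronic energy above the separated molecules at B3LYP-D3(BJ)/def2-SVP in the gas phase for the pentafluorophenyl member, 1.2 kcal/mol, is lower than that for the 3-pyridyl member, 3.0 kcal/mol.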